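Question: for the step `CC(=O)O[CH2:2][CH2:4][S@:8](C)=[O:6]>>CC(=O)O[CH:2]=[CH2:4].C[S:8][OH:6]`, which bonds change between the named atoms, what stands at those atoms, and what barrier does the step have in each of two kinds of calculation?

As drawn, from left to right, this step is a sulfoxide syn elimination.

H2-O6 has to be made, H2-C2 and C4-S8 have to be broken, and C2-C4 rises to a double bond. The reactant `CC(=O)O[CH2:2][CH2:4][S@:8](C)=[O:6]` is a neutral open chain with an acetate ester at one end and a methyl sulfoxide at the other, joined by two methylene carbons. C2 is the methylene carbon bound to the ester oxygen; it carries H2 and a second hydrogen, and it is bonded to C4. C4 is the methylene carbon bound to S8. S8 is a stereocentre as drawn: it bears C4, the methyl group and O6, and O6 is drawn with a double bond to sulfur. The hydrogen H2 therefore leaves the carbon that bears the ester oxygen and arrives on the sulfoxide oxygen O6, while C4 gives up its bond to sulfur. The ester group and the methyl group on S8 keep all their drawn bonds. One molecule gives two. The new double bond between C2 and C4 makes `[CH2:4]=[CH:2]OC(C)=O`, in which C2 bears the ester oxygen and one hydrogen, and C4 is a methylene end. The sulfur fragment is `C[S:8][OH:6]`: S8 bears the methyl group and a single bond to O6, O6 bears the former H2, and S8 is no longer a stereocentre.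

Geometries from B3LYP-D3(BJ)/def2-SVP; on them electronic energies in the gas phase, barriers from the reactant at its lowest located minimum.

The barrier of this step: 27.3 kcal/mol at B3LYP-D3(BJ)/def2-SVP; 33.3 kcal/mol at B3LYP-D3(BJ)/def2-TZVP; the move, +6.0 kcal/mol.

Eight of ten of the 35 steps of its class computed alike show a move between +6.0 kcal/mol and +7.2 kcal/mol, with a median of +6.5 kcal/mol: this step lies at the lower edge of that span.

For a next step of this class computed alike: add the class's median to the barrier at B3LYP-D3(BJ)/def2-SVP and allow for 0.7 kcal/mol: in eight of ten or more of these steps the sum lay that near the barrier at B3LYP-D3(BJ)/def2-TZVP.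

On this step itself 27.3 kcal/mol with the median added gives 33.8 kcal/mol, 0.5 kcal/mol from the 33.3 kcal/mol at B3LYP-D3(BJ)/def2-TZVP: within that allowance; with nothing added the two barriers lie 6.0 kcal/mol apart; this step is one of the 35 steps counted.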